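A: Which bonds change in this step, and what happens to its barrier between two kinds of calculation, with what allowance on a next step of the same kind?

B: In `C=[CH:8][C@@H:2](N)/[C:1](C)=[NH+:9]\[CH2-:4]>>C=[CH:8][CH2:4][NH:9]/[C:1](C)=[CH:2]/N`, the bond to be made is C4-C8 and the bond to be broken is C2-C8. A class here gathers steps in which the same bonds change; in this step a carbon-carbon bond forms, a carbon-carbon bond breaks, a carbon-carbon single bond becomes a double bond and a carbon-nitrogen double bond becomes a single bond; its fellow members are steps that start from one molecule, from a public data set, recomputed here. The sorting looks at the changing bonds and at which of them share an atom, at nothing beyond in the molecule; the members hold up to 9 non-hydrogen atoms.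

The reactant is an open chain with a formal positive charge on N9 and a formal negative charge on C4. N9 carries one hydrogen, a double bond to C1 and a single bond to the methylene carbon C4. C1 bears a methyl group and is joined to C2. C2 is a stereocentre that bears an amino group, one hydrogen and a vinyl group, attached through its inner carbon C8. The vinyl group changes its point of attachment from C2 to C4. In the product, C4 is a neutral methylene carbon bonded to N9 and C8. C1-C2 rises to a double bond, and C2 now bears the amino group and one hydrogen, with its stereocentre gone. N9 is a neutral nitrogen with one hydrogen, joined to C1 and C4 by single bonds.

Gas phase, electronic energies, barriers from the minimum at the reactant end of the path; the geometries come from B3LYP-D3(BJ)/def2-SVP. From B3LYP/def2-SVP to B3LYP-D3(BJ)/def2-SVP this step's barrier goes from 20.8 kcal/mol to 20.6 kcal/mol: by -0.2 kcal/mol. Among the 38 steps of its class computed alike the median move is -1.3 kcal/mol; between -2.1 kcal/mol and -0.4 kcal/mol lie eight of ten: this step lies over the upper end of that span. What carries over to a next step computed alike is the barrier at B3LYP/def2-SVP plus the class's median, with an allowance of 0.9 kcal/mol, as an estimate of the barrier at B3LYP-D3(BJ)/def2-SVP: it held in eight of ten or more of these steps. Taken as it is, this step's barrier at B3LYP/def2-SVP misses the one at B3LYP-D3(BJ)/def2-SVP by 0.2 kcal/mol; the class's median added gives a sum of 19.5 kcal/mol, 1.1 kcal/mol away: outside the allowance; for this one step adding the median widens the miss. This step is one of the 38 steps counted.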